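`O=C[C@@:4]1(C(F)(F)F)[CH2:2][C:6](=O)[O:7]1`

C4 carries an aldehyde group and a trifluoromethyl group, C2 is a methylene carbon with two hydrogens, and C6 is a carbonyl carbon bonded to the ring oxygen O7. The step as drawn is `O=C[C@@:4]1(C(F)(F)F)[CH2:2][C:6](=O)[O:7]1>>O=C[C:4](C(F)(F)F)=[CH2:2].O=[C:6]=[O:7]`.

The step drawn here, read from left to right, is a loss of carbon dioxide from a beta-lactone ([2+2] cycloreversion to an alkene).

What is the molecule on the left? It is `O=C[C@@:4]1(C(F)(F)F)[CH2:2][C:6](=O)[O:7]1`, a beta-lactone with a four-membered ring of three carbons and one oxygen. The drawing gives C4 a defined configuration.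

What stands on the right? There are two separate molecules. One is `[CH2:2]=[C:4](C=O)C(F)(F)F`, an unsaturated aldehyde with its methylene end at C2, and here C4 is an alkene carbon with no defined configuration. The other is carbon dioxide, `O=[C:6]=[O:7]`, which holds C6 and O7.

Which bonds are gone, and which are new? Two ring bonds break: C2-C6 and C4-O7. C2-C4 rises to a double bond, the alkene bond of the aldehyde. O7-C6 rises to a double bond, and C6 now has a double bond to each of its two oxygens.

By reaction energy is meant the difference between the separate, relaxed molecules of the two sides; the geometries come from B3LYP-D3(BJ)/def2-SVP and stay the same at both levels; the energies are electronic, in the gas phase.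

The reaction energy of this step is -15.6 kcal/mol at M06-2X/def2-TZVP, -13.8 kcal/mol at ωB97M-V/def2-TZVP: a shift of +1.8 kcal/mol.

In this class, with 172 steps counted, shifts run from +1.2 kcal/mol to +2.3 kcal/mol in eight cases of ten, with a median of +1.9 kcal/mol; this step is among those counted and lies inside that span.

For a further step of this class, the reaction energy at ωB97M-V/def2-TZVP is estimated as the one at M06-2X/def2-TZVP plus 1.9 kcal/mol, give or take 0.7 kcal/mol (how far the span above reaches from its median); the margin is on the shift between the two levels alone, not on how accurate either level is.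

This step by the rule: -15.6 kcal/mol plus 1.9 kcal/mol comes to -13.7 kcal/mol, against -13.8 kcal/mol at ωB97M-V/def2-TZVP, a gap of 0.1 kcal/mol, inside the margin.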